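The forecaster thought at once of a ring closure in one step, in which the enal offers four atoms and the cyclic enol ether offers two. The whole change can be read off the drawing: `Cl[C:2](=[CH2:3])[CH:6]=[O:4].C1CO[CH:7]=[CH:9]C1>>Cl[C:2]1=[CH:6][O:4][C@@H:7]2OCCC[C@@H:9]2[CH2:3]1`. C3-C9 forms and O4-C7 forms. The chlorine stays on C2 throughout. In the names used below, partner A is `[CH2:3]=[C:2](Cl)[CH:6]=[O:4]`, which bears C2, C3, O4 and C6, and partner B is `[CH:9]1=[CH:7]OCCC1`, which bears C7 and C9.

Which of the two new bonds would go further by the saddle point? The forecaster reasoned that the ring oxygen of the enol ether pushes electron density onto C9. It reasoned further that the carbonyl group and the chlorine leave C3 as the end of the enal that most wants a new bond. The carbon-carbon bond was therefore expected to be the more advanced of the two. The carbon-oxygen bond was expected to trail, since the forecaster judged its two atoms to be the weaker pairing.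

How high would the climb be, and where on the path would its top lie? The forecaster judged the two molecules well suited to each other and therefore expected no great height above their complex. It expected that leaving the complex would add something to the cost. The forecaster argued that a saddle point with both new bonds still incomplete should lie on the reactant side of an energy-releasing reaction.

Now to the optimised saddle point, where the reacting atoms form a ring of six atoms in the endo arrangement. It carries a single imaginary frequency of 471i cm-1, and of the stretching of the two forming bonds in the imaginary mode, C3-C9 makes up 89%.

What is the carbon-carbon distance there? The geometry has C3-C9 at 1.92 Å at the transition state, against C3-C9 at 1.54 Å at the product end of the path. On this distance, the blind forecast of 2.05 Å for C3-C9 at the transition state came out 0.13 Å too long, which counts as a hit.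

And the distance between oxygen and carbon? The same structure shows O4-C7 at 2.51 Å, while the finished ring has O4-C7 at 1.44 Å at the product end of the path. The blind forecast of 2.50 Å for O4-C7 at the transition state came out 0.01 Å too short, which counts as a hit.

How far have the bonds changed? A word on the measures is needed: by bond order is meant the Wiberg bond order in the IAO basis, by charge the IAO charge, at B3LYP-D3(BJ)/def2-SVP. By these measures C3-C9 stands at 55% of its change in bond order at the transition state, and O4-C7 stands at 17% of its change in bond order. Over the pair, the two forming bonds have made 36% of their change in bond order on average. As to where the saddle point lies on the path, the blind forecast that the transition state would be early holds: this is an early transition state.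

Does charge move between the two molecules on the way up? In the calculation partner A has taken up 0.33 e of charge at the transition state. The frontier orbitals give the setting for this transfer: the gap from the HOMO of partner B to the LUMO of partner A at B3LYP-D3(BJ)/def2-SVP, 3.6 eV, is smaller than the gap from the HOMO of partner A to the LUMO of partner B at B3LYP-D3(BJ)/def2-SVP, 8.5 eV.

What remains is the energy, and its convention comes before any value: the level is ωB97M-V/def2-TZVP//B3LYP-D3(BJ)/def2-SVP in the gas phase and the energies are given in electronic energy, unless something else is named; a barrier is counted from the complex of the two partners. The ring closure ends with a reaction energy in electronic energy between the minima at the two ends of the path at ωB97M-V/def2-TZVP//B3LYP-D3(BJ)/def2-SVP in the gas phase that comes to -24.5 kcal/mol. For the climb itself the computed value depends on the functional: on the geometries optimised at B3LYP-D3(BJ)/def2-SVP, the saddle point's and those of the minima on both sides, the barrier in electronic energy above the complex of the two partners in the gas phase comes to 21.5 kcal/mol at B3LYP-D3(BJ)/def2-SVP, 22.9 kcal/mol at B3LYP-D3(BJ)/def2-TZVP, 26.2 kcal/mol at M06-2X/6-311+G(d,p), 26.6 kcal/mol at M06-2X/def2-TZVP and 27.1 kcal/mol at ωB97M-V/def2-TZVP. Regarding that height, the blind forecast of 17.0 kcal/mol for the barrier in electronic energy above the complex of the two partners at ωB97M-V/def2-TZVP//B3LYP-D3(BJ)/def2-SVP in the gas phase came out 10.1 kcal/mol too low.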